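Let us start at the reactant end, with every bond still as drawn: `C[N:7]([CH2:6][CH:1]=[CH2:5])[C:8](c1ccco1)=[CH2:3]`. The nitrogen N7 carries three carbon groups. One is a methyl group. One is an allyl chain, in which the methylene C6 is attached to N7 and then comes C1, doubly bonded to the terminal carbon C5. The third is C8, which bears the furan ring and a double bond to the terminal methylene C3. We want to end at `C/[N:7]=[C:8](/c1ccco1)[CH2:3][CH2:5][CH:1]=[CH2:6]`.

Going round, the reacting atoms are C3, C8, N7, C6, C1 and C5, and at the transition state they make a ring of six atoms, a chair. C3-C5 forms. N7-C6 breaks. Within the ring, C8-N7 rises to a double bond and C6-C1 rises to a double bond. C3-C8 drops to a single bond, and C1-C5 drops to a single bond. The furan ring and the methyl group ride along unchanged.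

What do we want to know? How do the new bond and the breaking bond stand relative to one another along the way? Where on the path does the transition state lie? How high is it?

Two conventions go on the board so that we all read the numbers alike. For anything said on how far a bond has come, the bond orders are of Wiberg's kind, in the IAO basis. For the energies, unless something else is named, an energy here is an electronic energy at B3LYP-D3(BJ)/def2-SVP in the gas phase, and a barrier is counted from the minimum at the reactant end of the path.

Now we walk. On the way up we watch the gap between the two terminal carbons and the link from nitrogen to the allyl methylene: 26% into the stretch of the path in which the bonds change, the electronic energy at B3LYP-D3(BJ)/def2-SVP in the gas phase stands at 20.8 kcal/mol above the minimum at the reactant end of the path; C3-C5 is 2.31 Å long (bond order 0.19), N7-C6 is 1.63 Å long (0.83).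

Next we look for the top itself. In the calculation, the transition state lies at 50% of the stretch of the path in which the bonds change, and judged by how far the bond changes have come, the transition state is central. As for the two sigma bonds there, C3-C5 and N7-C6 are about equally far along at the transition state. We can pin each of them down separately: C3-C5 is half changed at 51% of the stretch of the path in which the bonds change, and N7-C6 is half changed at 52% of that stretch. On the overall form of the journey, the path runs in one stage.

How high is that top? For the path itself we find a barrier in electronic energy above the minimum at the reactant end of the path at B3LYP-D3(BJ)/def2-SVP in the gas phase that comes to 29.6 kcal/mol. A single-point energy on the same geometries yields a barrier in electronic energy above the minimum at the reactant end of the path at ωB97M-V/def2-TZVP//B3LYP-D3(BJ)/def2-SVP in the gas phase that comes to 33.7 kcal/mol.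

Then we go over to the product side and look at the same two distances again, now with the imine and the butenyl chain taking shape: 75% into the stretch of the path in which the bonds change, the electronic energy at B3LYP-D3(BJ)/def2-SVP in the gas phase stands at 19.6 kcal/mol above the minimum at the reactant end of the path; C3-C5 is 1.82 Å long (bond order 0.79), N7-C6 is 2.18 Å long (0.20).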